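How do I read these two reactions from the drawings through to their computed numbers, step by step?

Begin with the named atoms of each, in `C[C:1](C)([NH2:7])[C@H:6](N)[CH:9]=O>>C[C:1](C)=[CH:6]N.O=[CH:9][NH2:7]`, the first reaction, and `C=[C:8]([CH:14]=[CH2:4])[CH2:10][OH:13]>>[O:13]=[CH2:10].C=[C:8]=[CH:14][CH3:4]`, the second reaction. For every atom, ask what it is bonded to on the left and then what it is bonded to on the right.

Take the left-hand molecule of the first reaction and walk along its chain. It is a diamino aldehyde. C1 is a carbon with four single bonds and no hydrogen: it bears two methyl groups, the amino nitrogen N7 and the neighbouring carbon C6. C6 is a stereocentre with one hydrogen, another amino group that carries no label, and two carbon neighbours, C1 on one side and C9 on the other. C9 is the aldehyde carbon, with its hydrogen and its double bond to an unlabelled oxygen. N7 is a primary amino nitrogen, held to the chain by C1 alone.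

Now read the right-hand side, where two molecules stand. One is an enamine: C1 is joined by a double bond to C6, and C6 keeps its amino group and its hydrogen. The other is formamide, in which C9 keeps its oxygen and its hydrogen and now bears N7. The list of changes can be written down from that. N7-C9 forms. C6-C9 breaks. C1-N7 breaks. C1-C6 rises to a double bond. The two methyl groups on C1 pass through unchanged, and so does the amino group on C6. At the transition state C1, C6, C9 and N7 make up a ring of four atoms. What is new on the right is a carbon-carbon double bond and an amide, and the aldehyde group and the stereocentre at C6 are gone. Every hydrogen stays on the atom that carried it.

The second reaction starts from a diene that carries a hydroxymethyl group; call it the diene alcohol. C8 is an inner carbon of the diene: it has a double bond to an unlabelled methylene end, a single bond to C14 and a single bond to C10. C14 is a diene carbon with one hydrogen, and it is joined by a double bond to C4, the methylene end of the vinyl group. C10 is a methylene carbon between C8 and the oxygen O13. O13 is the hydroxyl oxygen, and H13 is its hydrogen. Neither drawing labels any hydrogen; this one is named after its oxygen.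

The right-hand side again holds two molecules. One is formaldehyde, with C10 joined by a double bond to O13. The other is an allene with a methyl group: the unlabelled methylene end stays doubly bound to C8, C8 has a double bond to C14 as well, and C4 is now a methyl carbon bearing the former H13. The changes can be read off in the same way. C4-H13 forms. O13-H13 breaks. C10-C8 breaks. C10-O13 rises to a double bond. C8-C14 rises to a double bond. C14-C4 drops to a single bond. The two hydrogens on C10 stay on C10. At the transition state H13, O13, C10, C8, C14 and C4 make up a ring of six atoms. What is new on the right is a carbon-oxygen double bond, a cumulated pair of double bonds and a methyl group, and the hydroxyl group is gone.

Now lay the two drawings next to each other. Both left-hand sides hold one open-chain molecule with no formal charge, and both right-hand sides hold two neutral molecules. Each left-hand molecule has five carbons, and each splits into a four-carbon fragment and a one-carbon carbonyl molecule. In each list one bond forms and two break, and one of the two that break joins carbon to carbon. They part in much else. The diamino aldehyde has two nitrogens and one oxygen beside its carbons, the diene alcohol one oxygen. The first reaction hands an amino group across to an aldehyde carbon, while the second hands a hydrogen across from a hydroxyl group to a vinyl end. Between the diamino aldehyde and the diene alcohol, in the second reaction a hydrogen is among the atoms whose bonds form or break, in the first reaction none is; both start from one molecule and end as more than one; the two are paired because their electronic barriers lie within 5.0 kcal/mol, their heavy atoms within three, they share no molecule and are not of one class.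

Each left-hand molecule stands at the start of its own path, and each right-hand pair stands at its close. Each barrier is counted from the minimum at the reactant end of the path; all stand at ωB97M-V/def2-TZVP on geometries from B3LYP-D3(BJ)/def2-SVP in the gas phase. A frequency calculation at B3LYP-D3(BJ)/def2-SVP gives the zero-point and thermal terms; the temperature is 298.15 K. From electronic energy to free energy, the first reaction's barrier in kcal/mol reads 54.2 (electronic energy), 52.7 (zero-point energy added), 52.4 (enthalpy), 53.1 (free energy, harmonic, 1 atm), 53.0 (free energy, low modes after Grimme, 1 M). For the second reaction, in kcal/mol: 55.3 in electronic energy, 50.8 with zero-point energy, 50.5 as an enthalpy, 51.0 as a free energy (harmonic, 1 atm), 51.1 as a free energy (low modes after Grimme, 1 M).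

Look once more at the left-hand sides of the two drawings, one diamino aldehyde and one diene alcohol. From 1 atm to 1 M neither free-energy barrier moves: in each reaction one species becomes one saddle point. What is left of the last step once the standard state is set aside, about -0.1 in the first reaction and about 0.0 kcal/mol in the second, is the low modes' treatment after Grimme.

In electronic energy the second reaction's barrier is the higher by 1.1 kcal/mol; in free energy (low modes after Grimme, 1 M) the first reaction's is, by 1.9 kcal/mol: the order has turned round. Zero-point energy gives +3.0, the step to enthalpy 0.0, the step to free energy +0.2 and the last step -0.2 kcal/mol to the first reaction's barrier less the second's: in sum +3.0 kcal/mol, from -1.1 kcal/mol in electronic energy to +1.9 kcal/mol in free energy (low modes after Grimme, 1 M); a plus raises the first reaction's barrier against the second's. Of the four steps zero-point energy moves the gap most; that step leads in 81 of every 100 pairs of this kind (a hydrogen at the changing bonds in one reaction alone; both from one molecule to more than one) drawn as this one is, computed alike, in which one step leads at all. With zero-point energy the second reaction's barrier changes by -4.5 and the first reaction's by -1.5 kcal/mol: the lower step, by 3.0 kcal/mol, is the second reaction's.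

O13-H13 is the bond of the hydroxyl group in the second reaction, joining the oxygen on C10 to its hydrogen at the end of the side chain, and it breaks. In the calculation, above 2,500 cm-1 the first reaction has twelve modes in the reactant and twelve at the saddle point, the second eight and seven; in both the first count equals the number of bonds to hydrogen atoms; the second reaction has one such mode fewer at its saddle point and one bond to hydrogen that breaks, O13-H13; the first reaction has none fewer and none that breaks. Across the diamino aldehyde and the diene alcohol, with those stretches set apart from everything else, the first reaction's zero-point step has -0.3 from the modes above 2,500 cm-1 and -1.2 kcal/mol from all other modes together, the second's -5.7 and +1.2 kcal/mol: the part of the modes above 2,500 cm-1 is the lower in the second reaction, by 5.4 kcal/mol. For our diamino aldehyde and diene alcohol, as in 82 of 100 pairs of this kind, the reaction with a hydrogen among the atoms whose bonds form or break has the lower zero-point step; this share is counted over all pairs of the kind, and asks only which zero-point step is the lower. The modes above 2,500 cm-1 are the stretches of the bonds to hydrogen; in the second reaction the hydrogen whose bond breaks has no such stretch at the saddle point, and that stretch's zero-point energy comes off the barrier; the modes above 2,500 cm-1 put 5.4 kcal/mol between the two zero-point steps, and all other modes together take back 2.4 kcal/mol of it.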